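What has to happen to the bonds in `O=[C:1]1[O:3][CH2:9][CH:5]1O>>O[CH:5]=[CH2:9].O=[C:1]=[O:3]`, and how far apart are the two barriers usually quoted for such a step?

Start with the bonds named by their labels: C5-C1 and C9-O3 break, C5-C9 rises to a double bond, and C1-O3 rises to a double bond. No bond forms between atoms that were apart. The bonds that change in this step: a carbon-carbon bond breaks, a carbon-oxygen bond breaks, a carbon-carbon single bond becomes a double bond and a carbon-oxygen single bond becomes a double bond; the members of its class, steps that start from one molecule, drawn from two public data sets and recomputed here, share this pattern. The class takes in which changing bonds share an atom and leaves out all else in a structure; in size the members go up to 9 non-hydrogen atoms.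

Now look at the molecule that carries these changes. The reactant is a lactone with a ring of four atoms. C1 is the carbonyl carbon, joined to its outer oxygen, to the ring oxygen O3 and to C5. O3 links on to C9, a methylene carbon, and C9 is joined to C5, which carries a hydroxyl group and one hydrogen. That makes six non-hydrogen atoms, and no charge is drawn on any of them.

At the saddle point the reacting atoms form a ring of four atoms. One molecule gives two, and the products have no ring. The first is vinyl alcohol, where the C5-C9 double bond joins C5, bearing the hydroxyl group and one hydrogen, to C9, bearing two hydrogens. The second is carbon dioxide, with C1 now bearing two double bonds to oxygen, O3 being one of those oxygens.

The two barriers are taken from the minimum at the reactant end of the path; one level serves throughout, B3LYP-D3(BJ)/def2-SVP, for geometries and harmonic frequencies too; free energies are for an ideal gas at 1 atm, 298.15 K; in this class one molecule passes through the saddle point. From electronic to Gibbs free energy a barrier adds three changes: zero-point energy, thermal enthalpy, and entropy times minus the temperature. This step's barrier goes from 38.4 kcal/mol in electronic energy to 35.6 kcal/mol in free energy: by -2.8 kcal/mol. By itself the entropy term is -0.2 kcal/mol: on one molecule's way to the saddle point, translation and nearly all rotation stay as they were. Among 90 steps of this class the correction runs from -4.6 kcal/mol to -2.7 kcal/mol in four cases of five, with -3.5 kcal/mol as its median; the step told here lies inside that range. For a further step of the class: its electronic barrier less 3.5 kcal/mol, margin 1.1 kcal/mol: enough in at least four of five counted steps. For this step the median correction gives 34.9 kcal/mol, the computed barrier 35.6 kcal/mol: a gap of 0.7 kcal/mol, inside the margin.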